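Read as drawn, the diene `F[C:2]([CH:8]=[CH2:9])=[CH2:1]` carries a fluorine on C2, one of its two inner carbons, while C8 bears only hydrogen and both ends, C1 and C9, are methylene groups. The dienophile `O=C[C:6](Cl)=[CH2:3]` has chlorine and the formyl group on the same carbon, C6, and a bare methylene end at C3. In the product `O=C[C@@:6]1(Cl)[CH2:9][CH:8]=[C:2](F)[CH2:1][CH2:3]1` the new bonds C9-C6 and C1-C3 close a ring of six carbons. C6 becomes a quaternary centre. C8-C2 rises to a double bond, and the fluorine stays on it, while C1-C2, C8-C9 and C3-C6 drop to single bonds. The path treated is the endo one, with the formyl group s-cis to the C3-C6 double bond, and the reacting atoms form a ring of six atoms at the transition state.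

From the structures alone, the forecaster reasoned that the formyl group and the chlorine would both pull electron density from the dienophile and leave C3 as its most electrophilic site. It reasoned that fluorine on C2 would feed a little density toward C1, so that joining C1 to C3 should suit both partners. The bond to the disubstituted C6 was expected to trail the other, and this unevenness was expected to ease the climb. Against that, the forecaster thought the chlorine and the turning of the diene into its reactive shape would each cost something. For the reaction energy the forecaster argued that trading two pi bonds for two sigma bonds should release much energy, and that the substituents gathered on C6 should take some of it back.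

A convention comes ahead of any value: energies are given in electronic energy at ωB97M-V/def2-TZVP//B3LYP-D3(BJ)/def2-SVP in the gas phase, unless something else is named, and a barrier is counted from the separated molecules. For this saddle point the calculation finds a 16.2 kcal/mol barrier in electronic energy above the separated molecules at ωB97M-V/def2-TZVP//B3LYP-D3(BJ)/def2-SVP in the gas phase. On the height of the climb, the blind forecast of 13.0 kcal/mol for the barrier in electronic energy above the separated molecules at ωB97M-V/def2-TZVP//B3LYP-D3(BJ)/def2-SVP in the gas phase was 3.2 kcal/mol too low. The blind forecast of -37.0 kcal/mol for the reaction energy in electronic energy between the separate, relaxed molecules of the two sides at ωB97M-V/def2-TZVP//B3LYP-D3(BJ)/def2-SVP in the gas phase was 11.5 kcal/mol too high.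

The same saddle point can be quoted in other kinds of energy. With the vibrational ground level included, going from electronic energy to electronic energy with zero-point energy at B3LYP-D3(BJ)/def2-SVP in the gas phase raises the barrier, counted from the separated molecules, by 1.6 kcal/mol. As for the enthalpy, going from electronic energy to enthalpy at B3LYP-D3(BJ)/def2-SVP in the gas phase moves the barrier, counted from the separated molecules, by 1.0 kcal/mol, which counts as about the same. The free energy of activation is the difference in free energy between the transition state and the starting molecules, entropy included, at a stated temperature and standard state. In the harmonic treatment, going from electronic energy to free energy (harmonic, 1 atm) at B3LYP-D3(BJ)/def2-SVP in the gas phase raises the barrier, counted from the separated molecules, by 14.4 kcal/mol. The standard state is a separate choice, and going from electronic energy to free energy (harmonic, 1 M) at B3LYP-D3(BJ)/def2-SVP in the gas phase raises the barrier, counted from the separated molecules, by 12.5 kcal/mol. With the low modes handled after Grimme, the computed result is a 31.1 kcal/mol barrier in free energy (low modes after Grimme, 1 atm) above the separated molecules at ωB97M-V/def2-TZVP//B3LYP-D3(BJ)/def2-SVP in the gas phase.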